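`O=[N+]([O-])c1ccc([N:5]=[N+:7]=[N-:6])cc1.N#C[C:1](C#N)=[CH2:9]`

Start with what the drawing tells you. N5 carries a benzene ring that holds a nitro group para to N5, and N7 links N5 to the terminal atom N6. On the other molecule, C1 carries two cyano groups, and C9 is a methylene end. Here is the step as drawn: `O=[N+]([O-])c1ccc([N:5]=[N+:7]=[N-:6])cc1.N#C[C:1](C#N)=[CH2:9]>>N#C[C:1]1(C#N)[N:6]=[N:7][N:5](c2ccc([N+](=O)[O-])cc2)[CH2:9]1`. As drawn, from left to right, this step is a 1,3-dipolar cycloaddition of an azide to an alkene.

What must change? Two bonds form, N5-C9 and N6-C1, so the methylene carbon comes to sit on N5 and the carbon with the two cyano groups on N6. C9-C1 drops to a single bond, and so does N5-N7. The product holds a ring of five atoms.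

Where do the geometries come from? The saddle point and the minima on both sides were optimised at B3LYP-D3(BJ)/def2-SVP in gas phase, and every other level here is a single point on those geometries. That leaves you two open questions. What are the barrier and the reaction energy at each level? And how far does each barrier lie from the one at the geometry's own level?

One convention comes first: unless the sentence names something else, read every energy as electronic energy at B3LYP-D3(BJ)/def2-SVP in the gas phase and every barrier as measured from the separated molecules.

What does the geometry's own level give? The calculation arrives at a barrier that comes to 12.5 kcal/mol above the separated molecules, in electronic energy at B3LYP-D3(BJ)/def2-SVP in the gas phase. Beside it stands a reaction energy of -15.7 kcal/mol between the separate, relaxed molecules of the two sides, in electronic energy at B3LYP-D3(BJ)/def2-SVP in the gas phase.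

Now keep the functional and change the basis set. On the same geometries this level yields a barrier that comes to 16.4 kcal/mol above the separated molecules, in electronic energy at B3LYP-D3(BJ)/def2-TZVP//B3LYP-D3(BJ)/def2-SVP in the gas phase. For the two sides of the step, you get a reaction energy of -9.8 kcal/mol between the separate, relaxed molecules of the two sides, in electronic energy at B3LYP-D3(BJ)/def2-TZVP//B3LYP-D3(BJ)/def2-SVP in the gas phase. Going from B3LYP-D3(BJ)/def2-SVP to B3LYP-D3(BJ)/def2-TZVP//B3LYP-D3(BJ)/def2-SVP, in electronic energy in the gas phase, raises the barrier, counted from the separated molecules, by 3.9 kcal/mol.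

Next, change the functional and return to the basis set of the geometry. Here you find a barrier that comes to 15.3 kcal/mol above the separated molecules, in electronic energy at ωB97X-D/def2-SVP//B3LYP-D3(BJ)/def2-SVP in the gas phase. The two sides are separated by a reaction energy of -22.4 kcal/mol between the separate, relaxed molecules of the two sides, in electronic energy at ωB97X-D/def2-SVP//B3LYP-D3(BJ)/def2-SVP in the gas phase. Going from B3LYP-D3(BJ)/def2-SVP to ωB97X-D/def2-SVP//B3LYP-D3(BJ)/def2-SVP, in electronic energy in the gas phase, raises the barrier, counted from the separated molecules, by 2.8 kcal/mol.

What if you keep this functional and change the basis set? On those geometries the result is a barrier that comes to 19.3 kcal/mol above the separated molecules, in electronic energy at ωB97X-D/def2-TZVP//B3LYP-D3(BJ)/def2-SVP in the gas phase. With it goes a reaction energy of -16.7 kcal/mol between the separate, relaxed molecules of the two sides, in electronic energy at ωB97X-D/def2-TZVP//B3LYP-D3(BJ)/def2-SVP in the gas phase. Going from B3LYP-D3(BJ)/def2-SVP to ωB97X-D/def2-TZVP//B3LYP-D3(BJ)/def2-SVP, in electronic energy in the gas phase, raises the barrier, counted from the separated molecules, by 6.8 kcal/mol.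

Now hold that basis set and take another functional. The computed result is a barrier that comes to 17.6 kcal/mol above the separated molecules, in electronic energy at ωB97M-V/def2-TZVP//B3LYP-D3(BJ)/def2-SVP in the gas phase. Its companion is a reaction energy of -19.6 kcal/mol between the separate, relaxed molecules of the two sides, in electronic energy at ωB97M-V/def2-TZVP//B3LYP-D3(BJ)/def2-SVP in the gas phase. Going from B3LYP-D3(BJ)/def2-SVP to ωB97M-V/def2-TZVP//B3LYP-D3(BJ)/def2-SVP, in electronic energy in the gas phase, raises the barrier, counted from the separated molecules, by 5.1 kcal/mol.

Which level remains? The last one has a functional and a basis set of its own. There you read a barrier that comes to 15.6 kcal/mol above the separated molecules, in electronic energy at M06-2X/6-31G(d)//B3LYP-D3(BJ)/def2-SVP in the gas phase. Alongside it you have a reaction energy of -22.4 kcal/mol between the separate, relaxed molecules of the two sides, in electronic energy at M06-2X/6-31G(d)//B3LYP-D3(BJ)/def2-SVP in the gas phase. Going from B3LYP-D3(BJ)/def2-SVP to M06-2X/6-31G(d)//B3LYP-D3(BJ)/def2-SVP, in electronic energy in the gas phase, raises the barrier, counted from the separated molecules, by 3.1 kcal/mol.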